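Question: what does the step `C[C:2](C)([N:5]=[C:1](N)N)[OH:6]>>C[C:2](C)=[N:5][C:1](N)(N)[OH:6]` do to its reacting atoms, and how is its barrier corrected?

In the reactant `C[C:2](C)([OH:6])[N:5]=[C:1](N)N`, C2 bears two methyl groups, the hydroxyl oxygen O6 and N5. N5 is singly bonded to C2 and doubly bonded to C1, and C1 carries two amino groups, so the C1 end of the molecule is a guanidine unit. A carbon-oxygen bond forms, a carbon-oxygen bond breaks, a carbon-nitrogen single bond becomes a double bond and a carbon-nitrogen double bond becomes a single bond: this pattern the step shares with the other members of its class, steps that start from one molecule, all from a public data set, all recomputed at one level. Membership goes by the changing bonds and by which of them share an atom, not by what else the molecule bears; the largest member has 9 non-hydrogen atoms.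

Reactant and product are isomers. The reacting atoms are C1, N5, C2 and O6, and the hydroxyl oxygen O6 is the atom that changes partner: it is bonded to C2 in the reactant and to C1 in the product. C1-O6 forms and C2-O6 breaks in the same step. C1-N5 drops to a single bond, and C2-N5 rises to a double bond. At the saddle point C1, N5, C2 and O6 form a ring of four atoms. New in the product `C[C:2](C)=[N:5][C:1](N)(N)[OH:6]` are a carbon bearing four single-bonded groups and an imine: C1 holds the hydroxyl group, N5 and two amino groups, and C2, with its two methyl groups, is the carbon of the imine double bond to N5.

B3LYP-D3(BJ)/def2-SVP, gas phase, for energies, geometries and harmonic frequencies alike; in this class one molecule passes through the saddle point, and both barriers count from the minimum at the reactant end of the path. The energy that vibrations keep at absolute zero, the zero-point energy, differs between starting point and saddle point: that difference is added to the electronic barrier. A correction of -3.0 kcal/mol leads from this step's barrier of 63.4 kcal/mol in electronic energy to 60.4 kcal/mol with zero-point energy. The class is counted over 66 steps: their median correction is -2.2 kcal/mol, and four in five of them fall between -2.8 kcal/mol and -1.3 kcal/mol; the step told here lies under that range. With only the electronic barrier of a further step in hand: take off 2.2 kcal/mol, keep 0.9 kcal/mol as margin; at least four of five counted steps lay inside. What the median correction gives here, 61.2 kcal/mol, misses the computed 60.4 kcal/mol by 0.8 kcal/mol: inside the margin; the margin is the longer of that range's two sides from the median, so a step beyond the end nearer the median can still lie inside it.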